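What could the forecaster see, and what could it not? It saw structures and no number of any calculation, and the drawing is where any check has to begin: `COc1ncc(Cl)c(N2CC(C2)NC(c2c(c3c(nn[c:6](c3C)[Cl:9])s2)N)=O)c1.c1cc[n-:7]c1>>COc1ncc(c(N2CC(C2)NC(=O)c2c(c3c(C)[c:6](nnc3s2)-[n:7]2cccc2)N)c1)Cl.[Cl-:9]`. As drawn, the step is an attack by an anionic nucleophile at an aromatic carbon that bears a halogen. In the drawing C6 carries Cl9 in a six-membered ring and is bonded to a ring nitrogen. The neighbouring ring carbon bears a methyl group. N7 is the charged nitrogen of the five-membered pyrrolide. C6-N7 forms and C6-Cl9 breaks.

What should so little allow one to say? The forecaster reasoned that C6 was well activated by the ring nitrogens. It expected chloride to be a fair leaving group. The forecaster pictured one concerted transition state. It thought the delocalised charge would make the pyrrolide only a moderate nucleophile. It reasoned that the methyl group would hamper the approach to C6. The amino group and the sulfur were thought to weaken the activation slightly. The forecaster assumed that the anion would have to give up part of its binding to the amide and amino hydrogens to reach C6. It argued that in the gas phase an anion attacking an electron-poor ring should have an intrinsically low barrier. The large substrate should also disperse the developing charge. From these weights the forecaster inferred a value for the barrier. It reasoned that a delocalised nucleophile would need substantial bonding before the chloride departed. The carbon-chlorine bond should be clearly stretched.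

Before any energy can be weighed, its terms have to be known: barriers count from the complex of the two partners, as gas-phase electronic energy. Structures and energies come from the neural network potential OrbMol v2.

How do the two sides of the drawing compare? The calculation arrives at a reaction energy that comes to -40.6 kcal/mol between the minima at either end, the products lying together as one complex. And how high is the step itself? The computed answer is a barrier of 20.9 kcal/mol. The blind forecast of 14.0 kcal/mol for the barrier lies 6.9 kcal/mol under the calculated value. The start is one located arrangement of the partners, in one conformer, which need not be the lowest.

Two bonds are left to examine. GFN2-xTB yielded both the charges and the Wiberg bond orders.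

What is there of the new bond at the saddle point? The structure there has a bond order of 0.43 for C6-N7 at the saddle point. For its length, the product has C6-N7 of length 1.41 Å at the path's product end, and the saddle point has C6-N7 of length 1.96 Å at the transition state. The forecast of 1.90 Å for C6-N7 is 0.06 Å shorter than the calculated value.

And how much of the bond to chlorine remains? Here the calculation assigns a bond order of 0.89 for C6-Cl9. For its length, the optimised reactant has C6-Cl9 of length 1.74 Å at the reactant end of the path, and the saddle point has C6-Cl9 at 1.79 Å at the transition state. The forecast of 2.12 Å for C6-Cl9 is 0.33 Å longer than the calculated value. The potential was fitted to ωB97M-V/def2-TZVPD. The energy of the saddle point was lowered by three tenths of a kcal/mol, to match DFT on similar steps.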